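All four paths share the same two molecules and the same kind of change. The diene is `COC(=O)[C:6]1=[CH:9]C[CH:5]=[CH:3]1`: a ring of five carbons, with one double bond between C6 and C9, another between C3 and C5, the ester group on C6, and a methylene carbon linking C9 to C5. Its partner is the aldehyde `FC(F)[CH:2]=[O:4]`, with C2 double-bonded to O4 and carrying the difluoromethyl group. In every path, two bonds form, joining C9 and C5 to C2 and O4. C2-O4 drops to a single bond, C9-C6 and C3-C5 drop to single bonds, and C6-C3 rises to a double bond. At each transition state the reacting atoms form a ring of six.

The fork is in the pairing. One meta case as drawn: `COC(=O)[C:6]1=[CH:9]C[CH:5]=[CH:3]1.FC(F)[CH:2]=[O:4]>>COC(=O)[C:6]1=[CH:3][C@H:5]2C[C@@H:9]1[C@@H:2](C(F)F)[O:4]2`. Here C9-C2 and C5-O4 form. One para case as drawn: `COC(=O)[C:6]1=[CH:9]C[CH:5]=[CH:3]1.FC(F)[CH:2]=[O:4]>>COC(=O)[C:6]1=[CH:3][C@@H:5]2C[C@H:9]1[O:4][C@H:2]2C(F)F`. Here the partners swap, and C5-C2 and C9-O4 form. Each pairing then goes under two names, endo and exo, with the same bonds made. That leaves four paths: endo meta, exo para, exo meta and endo para.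

Open questions for these notes. How far has each new bond come at each saddle point? How high is each barrier from the shared zero? Do the pairing and the endo or exo name separate the barriers?

Start with the geometries, and note the convention for progress: the bond orders are of Wiberg's kind, in the IAO basis, at B3LYP-D3(BJ)/def2-SVP. Endo meta comes up now. The optimised structure has 1.96 Å for C9-C2 and 2.12 Å for C5-O4 at the transition state of the endo meta path. In terms of progress, C9-C2 stands at 52% of its change in bond order, and C5-O4 stands at 33% of its change in bond order.

Next is exo para, with the new bonds on the swapped atoms. Its saddle point has 1.98 Å for C5-C2 and 2.11 Å for C9-O4 at the transition state of the exo para path. Here C5-C2 stands at 51% of its change in bond order, and C9-O4 stands at 34% of its change in bond order.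

Back to the meta pairing, now under the exo name. The computed structure has 1.93 Å for C9-C2 and 2.20 Å for C5-O4 at the transition state of the exo meta path. Here C9-C2 stands at 53% of its change in bond order, and C5-O4 stands at 30% of its change in bond order.

Then endo para. The saddle point has 1.99 Å for C5-C2 and 2.07 Å for C9-O4 at the transition state of the endo para path. Here C5-C2 stands at 50% of its change in bond order, and C9-O4 stands at 36% of its change in bond order.

Now the energies, all from one zero. The level is ωB97M-V/def2-TZVP//B3LYP-D3(BJ)/def2-SVP in the gas phase, the energies are given in electronic energy and a barrier is counted from the separated molecules, unless something else is named. Side by side, in rising order of the barrier in electronic energy above the separated molecules at ωB97M-V/def2-TZVP//B3LYP-D3(BJ)/def2-SVP in the gas phase: the endo para path, 12.7 kcal/mol; the exo para path, 14.4 kcal/mol, and the endo meta path, 14.6 kcal/mol, about the same; the exo meta path, 16.0 kcal/mol.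

Take the para pair: the barrier in electronic energy above the separated molecules at ωB97M-V/def2-TZVP//B3LYP-D3(BJ)/def2-SVP in the gas phase of the endo para path lies 1.7 kcal/mol below that of the exo para path. The endo para path is favoured over the exo para path, of the paths computed. Now the endo pair: the barrier in electronic energy above the separated molecules at ωB97M-V/def2-TZVP//B3LYP-D3(BJ)/def2-SVP in the gas phase of the endo meta path lies 1.9 kcal/mol above that of the endo para path. Across the whole fork, the four paths show a range of 3.3 kcal/mol between the lowest and the highest value of the barrier in electronic energy above the separated molecules at ωB97M-V/def2-TZVP//B3LYP-D3(BJ)/def2-SVP in the gas phase in the series.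

What about the two sides of each reaction? In rising order of the reaction energy in electronic energy between the separate, relaxed molecules of the two sides at ωB97M-V/def2-TZVP//B3LYP-D3(BJ)/def2-SVP in the gas phase: the endo para path, -18.7 kcal/mol, and the endo meta path, -18.6 kcal/mol, and the exo para path, -18.6 kcal/mol, and the exo meta path, -18.4 kcal/mol, about the same.

Where do the saddle points stand along their paths? The transition state is central in all four paths. Which new bond has come further on the two meta paths? At the transition state of the endo meta path, C9-C2 is further along than C5-O4, and at the transition state of the exo meta path, C9-C2 is further along than C5-O4.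

Last entry for later, the same saddle points once more: they come to a 9.5 kcal/mol barrier in electronic energy above the separated molecules at B3LYP-D3(BJ)/def2-SVP in the gas phase on the endo meta path and a 9.5 kcal/mol barrier in electronic energy above the separated molecules at B3LYP-D3(BJ)/def2-SVP in the gas phase on the exo para path. The remaining two come to a 10.1 kcal/mol barrier in electronic energy above the separated molecules at B3LYP-D3(BJ)/def2-SVP in the gas phase on the exo meta path and an 8.9 kcal/mol barrier in electronic energy above the separated molecules at B3LYP-D3(BJ)/def2-SVP in the gas phase on the endo para path.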